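Let us start with what is drawn on the board, `C[N:1]([N:4]=O)[C:3](=O)[CH3:7]`. N1 carries three things: a methyl group, the nitroso nitrogen N4 with its oxygen, and the carbonyl carbon C3. C3 in turn carries its oxygen and the methyl carbon C7. On the product side we have `C[N:1]=[C:3]=O` and `O=[N:4][CH3:7]`. Reading one side against the other, the bond C7-N4 forms, the bond C7-C3 breaks and the bond N1-N4 breaks. The bond N1-C3 rises to a double bond. The reacting atoms C7, C3, N1 and N4 close a ring of four atoms at the transition state, and the methyl carbon has to pass from one corner of it to the opposite one.

What would one expect from the structures alone? The forecaster reasoned that a saturated methyl carbon shared between the carbon it leaves and the nitrogen it joins should be costly. It reasoned that the methyl group has no pi system to support the partial bonds, and that the carbon-carbon bond to be given up should be a strong one. The forecaster thought that a weak nitrogen-nitrogen bond and a stable cumulated product would ease the cost, and the barrier it guessed rests on that balance. The forecaster expected the nitrogen-nitrogen bond to stretch ahead of the others because it judged that bond the weakest. It expected the methyl carbon to swing over only afterward, so that the path would run in two stages within one motion. The forecaster argued that the costly event would be the carbon-carbon scission coupled to the transfer, so the transition state should be central.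

Now we walk the path. Two conventions before we begin: what follows is electronic energy at B3LYP-D3(BJ)/def2-SVP in the gas phase wherever nothing else is named, with each barrier counted from the minimum at the reactant end of the path. Also, the bond orders are of Wiberg's kind, in the IAO basis and the charges are IAO charges.

We stop on the way up and look at the three bonds around the ring: at 25% of the stretch of the path in which the bonds change the electronic energy at B3LYP-D3(BJ)/def2-SVP in the gas phase is 29.0 kcal/mol above the minimum at the reactant end of the path, with C7-N4 at 2.57 Å (bond order 0.02), C7-C3 at 1.52 Å (0.98), N1-N4 at 1.53 Å (0.88).

Next we ask how high the top is. For the climb the calculation gives a 76.8 kcal/mol barrier in electronic energy above the minimum at the reactant end of the path at B3LYP-D3(BJ)/def2-SVP in the gas phase. On the same geometries we also have an 83.9 kcal/mol barrier in electronic energy above the minimum at the reactant end of the path at ωB97M-V/def2-TZVP//B3LYP-D3(BJ)/def2-SVP in the gas phase. On the height, the blind forecast of 52.0 kcal/mol for the barrier in electronic energy above the minimum at the reactant end of the path at B3LYP-D3(BJ)/def2-SVP in the gas phase was 24.8 kcal/mol too low.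

Where along the stretch does that top lie? In the calculation, the transition state comes at 66% of the stretch of the path in which the bonds change. The blind forecast that the transition state would be central holds: judged by how far the bond changes have come, the transition state is central.

What do the three bonds look like at the top relative to one another? There, at the transition state, C7-C3 and N1-N4 are about equally far along, and N1-N4 is further along than C7-N4 at the transition state.

Now we step past the top and look again at the methyl carbon between its two partners, and at the two nitrogens: at 76% of the stretch of the path in which the bonds change the electronic energy at B3LYP-D3(BJ)/def2-SVP in the gas phase is 70.5 kcal/mol above the minimum at the reactant end of the path, with C7-N4 at 2.01 Å (bond order 0.65), C7-C3 at 2.32 Å (0.13), N1-N4 at 1.99 Å (0.27).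

That leaves two questions about the course of the path. For its shape, the blind forecast that the path would run in two stages does not hold: the path has a single stage. As to the sequence of the bonds, the forecast that N1-N4 would change before C7-N4 along the path has the numbers leaning its way: they put N1-N4 ahead, though not by enough on every measure for a firm call.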